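All that the forecaster could see were the structures of this step and the bonds that change; it could see no computed number. The step as drawn is `O=C(c1c(cccc1)S(NC(Nc1n[c:6]([cH:2][c:4](OC)n1)Cl)=O)(=O)=O)OCCO.[C:1](F)(F)F>>N(C(NS(=O)(=O)c1c(cccc1)C(=O)OCCO)=O)C1=N[C:4](OC)[C@@H:2]([C:6](=N1)Cl)[C:1](F)(F)F`.

The drawing shows an addition of a small carbon radical to a ring carbon of a six-membered aromatic ring.

What do the structures offer? The ring of the substrate holds two nitrogens and one hydrogen, and that hydrogen sits on C2. The methoxy group stands on C4 and the chlorine on C6, with C2 between them. The trifluoromethyl radical bonds through C1 to C2, and C2-C1 forms. C4-C2 and C2-C6 each drop to a single bond.

What should such an addition cost? The forecaster reasoned that the trifluoromethyl radical was strongly electrophilic. The forecaster thought that C2 was the most electron-rich position of the ring. It expected the new radical to be stabilised at C4 by the methoxy oxygen, and at C6 by the chlorine and the adjacent nitrogen. The forecaster judged that the strong new carbon-carbon bond would make the addition clearly exothermic. It reasoned that polar matching and exothermicity pointed to a small electronic barrier. The forecaster concluded that the free energy barrier would be dominated by the entropy of bringing two species together.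

What should the transition state look like? The forecaster reasoned that an early, exothermic step should give a transition state resembling the reactants. The forming C2-C1 bond should remain long.

How do the energies come out? Energies are gas-phase free energy (low modes after Grimme, 1 atm and 298 K), counted from the isolated molecules. The origin of both geometries and energies is OrbMol v2 (a neural network potential).

The two sides of the step differ by a -9.7 kcal/mol reaction energy, between the separated, relaxed molecules of both sides.

The calculation arrives at a barrier of 14.8 kcal/mol. The blind guess of 12.0 kcal/mol for the barrier turned out 2.8 kcal/mol too low. The path began from a single starting conformer.

How do the ring bonds at C2 respond? The optimised structures give C4-C2 at 1.40 Å at the path's reactant end and C2-C6 at 1.37 Å at the reactant end of the path. Then come C4-C2 at 1.43 Å at the transition state and C2-C6 at 1.40 Å at the transition state. The third pair is C4-C2 at 1.51 Å at the product end of the path and C2-C6 at 1.50 Å at the product end.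

The new bond is the remaining question. The computed product has C2-C1 at 1.54 Å at the path's product end. Against this stands C2-C1 at 2.21 Å in the transition state. The guess of 2.32 Å for C2-C1 was 0.11 Å too long. The potential approximates ωB97M-V/def2-TZVPD. A correction fitted to DFT on similar steps raised the energy of the separated reactants by four tenths of a kcal/mol.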